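The reaction as drawn, with its labels: `C[SiH:7](C)[CH2:2]/[CH:5]=[CH:9]/c1ccc(Br)cc1>>C[SiH:7](C)[C@@H:9](c1ccc(Br)cc1)[CH:5]=[CH2:2]`. As drawn, from left to right, this step is a 1,3-silyl shift of an allylsilane.

Left side. Si7 carries two methyl groups and one hydrogen, and its fourth bond goes to C2. C2 is a methylene carbon, bonded to Si7 and C5. C5 bears one hydrogen and is the middle atom of the three-carbon chain, singly bonded to C2 and doubly bonded to C9. C9 bears one hydrogen and an aryl group, a benzene ring with bromine para to the point of attachment. The double bond is drawn trans: C2 and the aryl group stand on opposite sides of C5-C9.

Both sides hold the same atoms, so reactant and product are isomers. The aryl ring with its bromine, the two methyl groups and the hydrogen on Si7 appear unchanged on the right side. All the changes lie along the chain Si7, C2, C5, C9.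

One bond forms and one breaks: Si7-C9 forms and Si7-C2 breaks. C2-C5 rises to a double bond and C5-C9 drops to a single bond.

New in the product are the Si7-C9 bond and a terminal vinyl group, with C2 as its methylene end. C9 now bears hydrogen, the aryl group, the dimethylsilyl group and that vinyl group: four different substituents, which make it a stereocentre, drawn here as one enantiomer.

Geometries from B3LYP-D3(BJ)/def2-SVP; on them electronic energies in the gas phase, barriers from the reactant at its lowest located minimum. At M06-2X/def2-TZVP this step's barrier is 45.8 kcal/mol, at ωB97M-V/def2-TZVP 47.5 kcal/mol: a move by +1.7 kcal/mol. Among the 34 steps of its class computed alike the median move is +1.5 kcal/mol; between +1.1 kcal/mol and +1.9 kcal/mol lie eight of ten: this step lies inside that span. A next step of this class computed alike: its barrier at M06-2X/def2-TZVP plus the class's median, give or take 0.4 kcal/mol, is what to expect at ωB97M-V/def2-TZVP: it held in eight of ten or more of these steps. This step's own sum, 47.3 kcal/mol, misses its barrier at ωB97M-V/def2-TZVP by 0.2 kcal/mol: within the allowance.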